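Let us start with what is drawn. In `C[Si](C)(C)[N:3]=[N+:1]=[N-:9]` the trimethylsilyl group sits on N3, N1 carries the formal positive charge and N9 the negative one. In `C[CH:6]=[CH2:2]` a methyl group sits on C6, while C2 is a plain methylene end. The product `C[Si](C)(C)[N:3]1[N:1]=[N:9][CH2:2][C@H:6]1C` has silicon and methyl on neighbouring ring atoms. N3-C6 forms and N9-C2 forms, and C6-C2 and N3-N1 each drop to a single bond. At the saddle point the reacting atoms make a ring of five.

How high is the climb? The forecaster reasoned that neither partner is polarised strongly enough to bring the frontier orbitals close. It thought that the methyl group and the silyl group are only weak donors, and it expected them to help marginally. The forecaster concluded that the barrier should be the ordinary one of an azide adding to a simple alkene. For the reaction energy, the forecaster reasoned that two pi bonds are traded for two sigma bonds, and it expected the weak donors to change the usual release hardly at all.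

Now we need a convention: energies are given in electronic energy at ωB97M-V/def2-TZVP//B3LYP-D3(BJ)/def2-SVP in the gas phase, unless something else is named, and a barrier is counted from the separated molecules. For our saddle point the calculation gives a barrier of 23.0 kcal/mol in electronic energy above the separated molecules at ωB97M-V/def2-TZVP//B3LYP-D3(BJ)/def2-SVP in the gas phase. On the height of the climb, the blind forecast of 25.0 kcal/mol for the barrier in electronic energy above the separated molecules at ωB97M-V/def2-TZVP//B3LYP-D3(BJ)/def2-SVP in the gas phase was 2.0 kcal/mol too high, which counts as a hit. Across the whole step we get a reaction energy of -24.4 kcal/mol in electronic energy between the separate, relaxed molecules of the two sides at ωB97M-V/def2-TZVP//B3LYP-D3(BJ)/def2-SVP in the gas phase. The blind forecast of -25.0 kcal/mol for the reaction energy in electronic energy between the separate, relaxed molecules of the two sides at ωB97M-V/def2-TZVP//B3LYP-D3(BJ)/def2-SVP in the gas phase was 0.6 kcal/mol too low, which counts as a hit.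

From where do we count? The two partners form a complex on the way in, and from there we find a barrier of 26.0 kcal/mol in electronic energy above the complex of the two partners at ωB97M-V/def2-TZVP//B3LYP-D3(BJ)/def2-SVP in the gas phase. At the geometry's own level, counted from the complex of the two partners the barrier in electronic energy at B3LYP-D3(BJ)/def2-SVP in the gas phase is 5.0 kcal/mol higher than counted from the separated molecules. Keep basis-set superposition in mind: with a double-zeta basis, partners that sit close use each other's basis functions, so the complex and the saddle point both come out a few kcal/mol too low relative to the separated molecules.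

Then we change the level. With the geometries frozen, keeping the structures of the saddle point and of the minima on both sides as B3LYP-D3(BJ)/def2-SVP gave them, the barrier in electronic energy above the separated molecules in the gas phase is 17.2 kcal/mol at B3LYP-D3(BJ)/def2-SVP, 17.0 kcal/mol at PBE0-D3(BJ)/def2-SVP, 21.0 kcal/mol at ωB97X-D/def2-SVP, 24.9 kcal/mol at ωB97X-D/def2-TZVP and 23.0 kcal/mol at ωB97M-V/def2-TZVP. Against the geometry's own level, in electronic energy in the gas phase, the change from B3LYP-D3(BJ)/def2-SVP to PBE0-D3(BJ)/def2-SVP//B3LYP-D3(BJ)/def2-SVP moves the barrier, counted from the separated molecules, by 0.1 kcal/mol, which counts as about the same. Next, in electronic energy in the gas phase, the change from B3LYP-D3(BJ)/def2-SVP to ωB97X-D/def2-SVP//B3LYP-D3(BJ)/def2-SVP raises the barrier, counted from the separated molecules, by 3.9 kcal/mol. With the triple-zeta basis, in electronic energy in the gas phase, the change from B3LYP-D3(BJ)/def2-SVP to ωB97X-D/def2-TZVP//B3LYP-D3(BJ)/def2-SVP raises the barrier, counted from the separated molecules, by 7.7 kcal/mol.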